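`c1ccc(-[c:3]2o[cH:2][cH:8][cH:7]2)cc1.FC(F)[CH:4]=[O:9]`

What happens to the barrier of this furan cycloaddition when the phenyl group on C3 is replaced by an ethyl group?

Begin with the drawing: `c1ccc(-[c:3]2o[cH:2][cH:8][cH:7]2)cc1.FC(F)[CH:4]=[O:9]>>FC(F)[C@H:4]1[C@:3]2(c3ccccc3)O[C@@H:2]([CH:8]=[CH:7]2)[O:9]1`. The furan `c1ccc(-[c:3]2[cH:7][cH:8][cH:2]o2)cc1` carries its phenyl group directly on C3, one of the two carbons that take up a new bond. The ethyl member, `CC[c:3]1[cH:7][cH:8][cH:2]o1`, carries an ethyl group on that very atom. The partner in both reactions is `[O:9]=[CH:4]C(F)F`, with a difluoromethyl group on C4. C3-C4 forms at the substituted end, and C2-O9 forms at the other end, where C2 bears only hydrogen. C3-C7 drops to a single bond, C8-C2 drops to a single bond, C7-C8 rises to a double bond, and C4-O9 drops to a single bond. Each member reaches an endo transition state, in which the reacting atoms form a ring of six atoms.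

From the structures alone, the forecaster reasoned that the phenyl group would be conjugated with the furan ring in the reactant. It expected that conjugation to be largely lost as C3 turned into a tetrahedral bridgehead. The forecaster thought that an ethyl group would pay no such price. The forecaster concluded that the ethyl member would have the lower barrier, and it put a figure on the gap.

Unless something else is named, barriers are counted from the separated molecules and given in electronic energy, in the gas phase, at ωB97M-V/def2-TZVP//B3LYP-D3(BJ)/def2-SVP. As to the order of the two members, the blind forecast that the ethyl member would have the lower barrier holds: the barrier in electronic energy above the separated molecules at ωB97M-V/def2-TZVP//B3LYP-D3(BJ)/def2-SVP in the gas phase for the ethyl member, 16.4 kcal/mol, is lower than that for the phenyl member, 18.6 kcal/mol. The blind forecast of 2.0 kcal/mol for the gap by which the ethyl member would lie below the other, both barriers taken in electronic energy above the separated molecules at ωB97M-V/def2-TZVP//B3LYP-D3(BJ)/def2-SVP in the gas phase, came out 0.2 kcal/mol too small, which counts as a hit. Put as one figure for the change of group, the barrier in electronic energy above the separated molecules at ωB97M-V/def2-TZVP//B3LYP-D3(BJ)/def2-SVP in the gas phase of the phenyl member lies 2.2 kcal/mol above that of the ethyl member.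

Now look inside the two transition states. Bond orders are Wiberg bond orders in the IAO basis, at B3LYP-D3(BJ)/def2-SVP. The transition state is central in both members. Begin at the carbon that carries the group, with C3-C4 and the mean of the two forming bonds: the two members are about the same in the mean share of their change in bond order that the two forming bonds have made and the share of its change in bond order that C3-C4 has made, all at the transition state.

C2 is joined to C3 through the ring oxygen. At the new bond on that side, the share of its change in bond order that C2-O9 has made at the transition state of the phenyl member, 46%, is larger than that at the transition state of the ethyl member, 40%. Within the ethyl member, at the transition state of the ethyl member, C3-C4 is further along than C2-O9. On how evenly the two bonds change, the synchronicity at the transition state of the phenyl member, 0.87, is larger than that at the transition state of the ethyl member, 0.79.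

Where the step ends is the next thing to ask. Here the reaction energy in electronic energy between the separate, relaxed molecules of the two sides at ωB97M-V/def2-TZVP//B3LYP-D3(BJ)/def2-SVP in the gas phase for the phenyl member, -1.7 kcal/mol, is higher than that for the ethyl member, -5.6 kcal/mol.

One more look at the barriers, now at the level of the geometries: the barrier in electronic energy above the separated molecules at B3LYP-D3(BJ)/def2-SVP in the gas phase for the phenyl member, 17.9 kcal/mol, is higher than that for the ethyl member, 14.0 kcal/mol.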